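In `c1ccc([CH:9]=[N+:6]=[N-:3])cc1.CC[C:5]#[CH:8]>>CC[C:5]1=[CH:8][N:3]=[N:6][C@H:9]1c1ccccc1`, a phenyl group and one hydrogen stand on C9, the carbon end of the diazo unit, whose far end is N3. An ethyl group stands on C5 of the alkyne, and C8 carries one hydrogen. The step drawn here, read from left to right, is a 1,3-dipolar cycloaddition of a diazo compound to an alkyne. Two bonds form, C9-C5 and N3-C8, while C9-N6 drops to a single bond and C5-C8 drops to a double bond. The ring of the product holds five atoms.

The forecaster reasoned that the phenyl group on C9 would raise the filled orbital of the diazo compound and make it more reactive toward a simple alkyne. A plain alkyne should still react less readily than an activated alkene. The forecaster reasoned that the step would release energy because the alkyne pi bond would be weak beside the new sigma bonds. The lost phenyl conjugation and the tetrahedral centre at C9 should temper that gain.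

Here the level is ωB97M-V/def2-TZVP//B3LYP-D3(BJ)/def2-SVP in the gas phase, energies are told in electronic energy and a barrier is measured from the separated molecules, save where something else is named. The saddle point stands at a barrier of 17.1 kcal/mol in electronic energy above the separated molecules at ωB97M-V/def2-TZVP//B3LYP-D3(BJ)/def2-SVP in the gas phase. As for its height, the blind forecast of 13.0 kcal/mol for the barrier in electronic energy above the separated molecules at ωB97M-V/def2-TZVP//B3LYP-D3(BJ)/def2-SVP in the gas phase was 4.1 kcal/mol too low.

Other kinds of energy describe the same saddle point. Next comes a barrier of 18.0 kcal/mol in electronic energy with zero-point energy above the separated molecules at ωB97M-V/def2-TZVP//B3LYP-D3(BJ)/def2-SVP in the gas phase. The following entry is a barrier of 17.6 kcal/mol in enthalpy above the separated molecules at ωB97M-V/def2-TZVP//B3LYP-D3(BJ)/def2-SVP in the gas phase. The free-energy count arrives at a barrier of 30.1 kcal/mol in free energy (harmonic, 1 atm) above the separated molecules at ωB97M-V/def2-TZVP//B3LYP-D3(BJ)/def2-SVP in the gas phase. Going from electronic energy to free energy (harmonic, 1 atm) at B3LYP-D3(BJ)/def2-SVP in the gas phase raises the barrier, counted from the separated molecules, by 13.0 kcal/mol. A separate treatment of the low modes gives a barrier of 31.1 kcal/mol in free energy (low modes after Grimme, 1 atm) above the separated molecules at ωB97M-V/def2-TZVP//B3LYP-D3(BJ)/def2-SVP in the gas phase.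

The standard state of a free energy for dissolved species is a fixed concentration of each molecule, in place of a fixed gas pressure. On that footing the calculation has a barrier of 28.2 kcal/mol in free energy (harmonic, 1 M) above the separated molecules at ωB97M-V/def2-TZVP//B3LYP-D3(BJ)/def2-SVP in the gas phase. With both changes in place, the value is a barrier of 29.2 kcal/mol in free energy (low modes after Grimme, 1 M) above the separated molecules at ωB97M-V/def2-TZVP//B3LYP-D3(BJ)/def2-SVP in the gas phase.

All of these values start from the separated molecules. The two partners also form a complex at the reactant end of the path, and this minimum is a second zero. From there the climb comes out as a barrier of 22.1 kcal/mol in electronic energy above the complex of the two partners at ωB97M-V/def2-TZVP//B3LYP-D3(BJ)/def2-SVP in the gas phase. The free-energy counterpart is a barrier of 24.9 kcal/mol in free energy (harmonic, 1 atm) above the complex of the two partners at ωB97M-V/def2-TZVP//B3LYP-D3(BJ)/def2-SVP in the gas phase.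

The step leads to the ring `CCC1=CN=N[C@H]1c1ccccc1`. The path closes with a -48.0 kcal/mol reaction energy in electronic energy between the minima at the two ends of the path at ωB97M-V/def2-TZVP//B3LYP-D3(BJ)/def2-SVP in the gas phase. The geometry method has a -43.3 kcal/mol reaction energy in electronic energy between the minima at the two ends of the path at B3LYP-D3(BJ)/def2-SVP in the gas phase. The separated molecules have a -53.0 kcal/mol reaction energy in electronic energy between the separate, relaxed molecules of the two sides at ωB97M-V/def2-TZVP//B3LYP-D3(BJ)/def2-SVP in the gas phase. The blind forecast of -40.0 kcal/mol for the reaction energy in electronic energy between the separate, relaxed molecules of the two sides at ωB97M-V/def2-TZVP//B3LYP-D3(BJ)/def2-SVP in the gas phase was 13.0 kcal/mol too high.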